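The question is which bonds change in the step `C/[N:4]=[C:1](C(F)(F)F)/[CH:6]=[CH:9]\[O:5][Si:2](C)(C)C>>C[N:4](/[C:1](C(F)(F)F)=[CH:6]\[CH:9]=[O:5])[Si:2](C)(C)C`, and where this step stands within its class.

In the reactant `C/[N:4]=[C:1](C(F)(F)F)/[CH:6]=[CH:9]\[O:5][Si:2](C)(C)C`, N4 carries a methyl group and is double-bonded to C1, and C1 bears a trifluoromethyl group; at the other end, O5 is singly bonded to C9 and to Si2, and Si2 carries three methyl groups. As drawn, from left to right, this step is a 1,5-shift of a silyl group from oxygen to nitrogen. The reactant is one open chain of five atoms, N4, C1, C6, C9 and O5, with an imine at one end and a silyl enol ether at the other; C1 is singly bonded to C6, and C6 is double-bonded to C9. The product `C[N:4](/[C:1](C(F)(F)F)=[CH:6]\[CH:9]=[O:5])[Si:2](C)(C)C` is an isomer of the reactant: an aldehyde with C9 as its carbonyl carbon and O5 as its oxygen, and an enamine at the nitrogen end. Its N4 holds three single bonds, to the methyl group, to Si2 and to C1. The new bond is N4-Si2, and O5-Si2 breaks: Si2 passes from O5 to N4 with its three methyl groups. Along the chain, N4-C1 drops to a single bond, C1-C6 rises to a double bond, C6-C9 drops to a single bond and C9-O5 rises to a double bond.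

Both levels are run on one set of geometries, from B3LYP-D3(BJ)/def2-SVP; the energies are electronic, in the gas phase; a reaction energy is the difference between the reactant and the product, each at its lowest located minimum. From M06-2X/def2-TZVP to ωB97M-V/def2-TZVP this step's reaction energy goes from 3.2 kcal/mol to 2.4 kcal/mol: a shift of -0.8 kcal/mol. Among the 66 steps counted for this class, the median shift is -1.4 kcal/mol and eight of ten fall between -2.1 kcal/mol and -0.7 kcal/mol; among those counted, this step lies inside that span. For a further step in this class, its reaction energy at M06-2X/def2-TZVP less 1.4 kcal/mol stands for the one at ωB97M-V/def2-TZVP, usually to within 0.7 kcal/mol (how far that span reaches from its median); it is the shift's spread that the margin measures: how near either level comes to the true value is another matter. Applied to this step, the rule turns 3.2 kcal/mol into 1.8 kcal/mol (less 1.4 kcal/mol); the calculation at ωB97M-V/def2-TZVP has 2.4 kcal/mol, a gap of 0.6 kcal/mol, inside the margin.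

How often such an estimate holds was counted on some computed cases of the class; for further cases it may hold less often.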